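I look at `COC[N+:6]([B-:3](C)(C)[CH2:5][CH:1]=[CH2:9])=[CH2:4]>>COC[N:6]([B:3](C)C)[CH2:4][CH2:9][CH:1]=[CH2:5]` and name the bonds: C9-C4 has to form, and C5-B3 has to break.

Now I read the left side. B3 carries two methyl groups and the allyl chain through C5. B3 is also bonded to N6, and the formal charges are minus on B3 and plus on N6. N6 carries a methoxymethyl group and a double bond to the methylene carbon C4. The chain runs from C5 through C1 to C9, with its double bond between C1 and C9.

Now the right side. C1-C5 rises to a double bond. C9-C1 drops to a single bond. N6-C4 drops to a single bond. The formal charges are gone, and B3 keeps its two methyl groups.

The step drawn here, read from left to right, is a transfer of the allyl group from boron to the imine carbon within the adduct of an allylborane with an imine, over a ring of six, giving an aminoborane.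

I fix the structures next. The saddle point and the minima on both sides were optimised at B3LYP-D3(BJ)/def2-SVP in gas phase. At the saddle point, B3, C5, C1, C9, C4 and N6 form a ring of six atoms, and its shape is a boat. The two other levels, B3LYP-D3(BJ)/6-31G(d) and PBE0-D3(BJ)/def2-SVP, are single points on those same structures.

Three questions stand open. How high is the barrier at the geometry's own level? What does the same functional give with another basis set? What does another functional give with the same basis set?

Energies are given in electronic energy at B3LYP-D3(BJ)/def2-SVP in the gas phase, unless something else is named, and a barrier is counted from the reactant at its lowest located minimum.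

I start with the geometry's own level. The calculation gives a 7.5 kcal/mol barrier in electronic energy above the reactant at its lowest located minimum at B3LYP-D3(BJ)/def2-SVP in the gas phase. Next I change the basis set alone. That single point brings a 7.3 kcal/mol barrier in electronic energy above the reactant at its lowest located minimum at B3LYP-D3(BJ)/6-31G(d)//B3LYP-D3(BJ)/def2-SVP in the gas phase. Now I change the functional alone. Here the climb comes out as a 7.1 kcal/mol barrier in electronic energy above the reactant at its lowest located minimum at PBE0-D3(BJ)/def2-SVP//B3LYP-D3(BJ)/def2-SVP in the gas phase.

I turn to the energy of the whole step, with the levels in the same order. The geometry's own level has a -31.8 kcal/mol reaction energy in electronic energy between the separate, relaxed molecules of the two sides at B3LYP-D3(BJ)/def2-SVP in the gas phase. The change of basis set brings a -31.9 kcal/mol reaction energy in electronic energy between the separate, relaxed molecules of the two sides at B3LYP-D3(BJ)/6-31G(d)//B3LYP-D3(BJ)/def2-SVP in the gas phase. The change of functional brings a -33.0 kcal/mol reaction energy in electronic energy between the separate, relaxed molecules of the two sides at PBE0-D3(BJ)/def2-SVP//B3LYP-D3(BJ)/def2-SVP in the gas phase.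

Now I set each barrier against the geometry's own level, starting with the basis set. Going from B3LYP-D3(BJ)/def2-SVP to B3LYP-D3(BJ)/6-31G(d)//B3LYP-D3(BJ)/def2-SVP, in electronic energy in the gas phase, moves the barrier, counted from the reactant at its lowest located minimum, by 0.2 kcal/mol, which counts as about the same. Then I take the second single point. Going from B3LYP-D3(BJ)/def2-SVP to PBE0-D3(BJ)/def2-SVP//B3LYP-D3(BJ)/def2-SVP, in electronic energy in the gas phase, moves the barrier, counted from the reactant at its lowest located minimum, by 0.4 kcal/mol, which counts as about the same.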